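The forecaster could see the drawn structures, the bonds that change, the level and the medium. It could see no number of the calculation, neither a length nor an energy. I start where it started, with the step as drawn: `[CH2:9]=[NH+:4][CH2-:7].FC(F)[C:1]1=[CH:5]CCCC1>>FC(F)[C@@:1]12CCCC[C@@H:5]1[CH2:7][NH:4][CH2:9]2`. As drawn, from left to right, this step is a 1,3-dipolar cycloaddition of an azomethine ylide to an alkene. The group on the reacting carbon of the ring sits under the dipole's middle atom, and the ring that holds the reacting double bond points away from that atom. Partner A is `[CH2:9]=[NH+:4][CH2-:7]`, which bears N4, C7 and C9, and partner B is `FC(F)[C:1]1=[CH:5]CCCC1`, which bears C1 and C5.

Let me read the drawing. N4 stands in the middle of partner A and carries a formal positive charge. C9 is joined to N4 by a double bond. C7 is the carbon with the formal negative charge. In partner B, C1 and C5 share the double bond of a six-membered ring. C1 bears the difluoromethyl group, and C5 bears one hydrogen. C9 must bond to C1, and C7 must bond to C5. So C9-C1 and C7-C5 are the two new bonds, and a five-membered ring closes through N4. That ring shares C1 and C5 with the six-membered ring. C1-C5 drops to a single bond, and so does C9-N4.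

Now the forecast, retold. The forecaster reasoned that partner A was the smallest member of its class. It thought a high-lying filled orbital and the lack of substituents should make that partner very reactive. It expected partner B to push the other way. Approach at C1 should be hard, with the ring and the difluoromethyl group both on that carbon. The forecaster reasoned that the difluoromethyl group would lower the empty orbital of the alkene and help partner A. It concluded that this gain should partly offset the cost at C1. From that balance it guessed a figure for the barrier above the separated molecules, in electronic energy.

For the geometry, the forecaster expected C7-C5 to be the shorter forming bond. It reasoned that C7 would reach C5 with no substituent in the way. It thought the difluoromethyl group would put the more electrophilic character at C5. C9-C1 was expected to lag, because a quaternary centre would be building at C1. The forecaster guessed a length for each bond. It reasoned that an easy and strongly exothermic ring closure would put the transition state early. It expected both bonds to be still long there.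

Now I turn to the calculation. The setting, unless another is named: electronic energy, M06-2X/def2-TZVP//B3LYP-D3(BJ)/def2-SVP, the gas phase, with a barrier measured from the separated molecules. I want the saddle point itself. The calculation locates it with a single imaginary frequency of 279i cm-1. How high does it stand? The computed path carries a barrier that comes to 5.2 kcal/mol in electronic energy above the complex of the two partners at M06-2X/def2-TZVP//B3LYP-D3(BJ)/def2-SVP in the gas phase. The second starting point gives a barrier that comes to 0.7 kcal/mol in electronic energy above the separated molecules at M06-2X/def2-TZVP//B3LYP-D3(BJ)/def2-SVP in the gas phase. The blind forecast of 8.0 kcal/mol for the barrier in electronic energy above the separated molecules at M06-2X/def2-TZVP//B3LYP-D3(BJ)/def2-SVP in the gas phase was 7.3 kcal/mol too high. Across the whole step there is a -66.9 kcal/mol reaction energy in electronic energy between the separate, relaxed molecules of the two sides at M06-2X/def2-TZVP//B3LYP-D3(BJ)/def2-SVP in the gas phase.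

Next, the geometry of the saddle point. The optimised structure has C9-C1 measuring 2.46 Å at the transition state. The forecast of 2.40 Å for C9-C1 was 0.06 Å too short, which counts as a hit. The other forming bond shows C7-C5 measuring 2.49 Å. The forecast of 2.15 Å for C7-C5 was 0.34 Å too short. The closed ring has C9-C1 measuring 1.55 Å at the product end of the path and C7-C5 measuring 1.53 Å.

What does reaching this geometry cost the partners? The electronic distortion energy of partner B at B3LYP-D3(BJ)/def2-SVP in the gas phase, 8.3 kcal/mol, is larger than that of partner A, 6.1 kcal/mol. Set against that stands an electronic interaction energy of -16.9 kcal/mol between the two distorted partners at the transition state at B3LYP-D3(BJ)/def2-SVP in the gas phase.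

Then the frontier orbitals. Partner A has the HOMO of partner A at -4.3 eV at B3LYP-D3(BJ)/def2-SVP, and partner B has the LUMO of partner B at -0.1 eV at B3LYP-D3(BJ)/def2-SVP. Partner B has the HOMO of partner B at -7.0 eV at B3LYP-D3(BJ)/def2-SVP, and partner A has the LUMO of partner A at 0.1 eV at B3LYP-D3(BJ)/def2-SVP. The gap from the HOMO of partner A to the LUMO of partner B at B3LYP-D3(BJ)/def2-SVP, 4.3 eV, is smaller than the gap from the HOMO of partner B to the LUMO of partner A at B3LYP-D3(BJ)/def2-SVP, 7.1 eV.

By bond order is meant the Wiberg bond order in the IAO basis, by charge the IAO charge, at B3LYP-D3(BJ)/def2-SVP. Does charge move between the two? Partner A has given up 0.15 e of charge at the transition state, and partner B has taken up 0.15 e of charge at the transition state.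

How far have the bonds come? The bond order of C9-C1 at the transition state, 0.23, and that of C7-C5, 0.25, are about the same. The partners' own bonds show a bond order of 1.33 for C9-N4 at the transition state, a bond order of 1.60 for C1-C5 and a bond order of 1.37 for N4-C7.

What of the timing? Along the path the bonds change in one stage, and along the path C7-C5 and C9-C1 change together. C9-C1 makes up 49% of the stretching of the two forming bonds in the imaginary mode, and C7-C5 makes up 51% of the stretching of the two forming bonds in the imaginary mode. At the transition state, C7-C5 and C9-C1 are about equally far along. C9-C1 has covered 23% of the way to its product bond order at the transition state, and C7-C5 has covered 25% of the way to its product bond order.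

The last question is where the saddle point lies on the path. The two forming bonds have made 24% of their change in bond order on average. The blind forecast that the transition state would be early holds: the saddle point is early.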